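`C/[N+:4]([CH2-:1])=[CH:6]/[C:5](C)=O.C[CH:9]=[CH2:2]`

What does exchanging the methyl group on C9 for an acetoxy group do to the ring closure of `[CH2-]/[N+](C)=C\C(C)=O` with an alkene? The single change sits on the alkene: `[CH2:2]=[CH:9]C` becomes `[CH2:2]=[CH:9]OC(C)=O`, with the methyl on C9 replaced by acetoxy, attached through its oxygen. Drawn with labels, the methyl member runs `C/[N+:4]([CH2-:1])=[CH:6]/[C:5](C)=O.C[CH:9]=[CH2:2]>>C[N:4]1[CH2:1][CH2:2][C@H:9](C)[C@H:6]1[C:5](C)=O` and the acetoxy member `CC(=O)/[CH:6]=[N+:4](/C)[CH2-:1].CC(=O)O[CH:9]=[CH2:2]>>CC(=O)O[C@H:9]1[C@H:6](C(C)=O)[N:4](C)[CH2:1][CH2:2]1`.

In the dipole, N4 carries a positive formal charge, a methyl group and a double bond to C6; C1 is a methylene end with a negative formal charge, and C6 bears the acetyl group. Two bonds form: C6-C9 and C1-C2. C9-C2 and N4-C6 each drop to a single bond. Both products hold a five-membered ring containing one nitrogen. The varied group stands directly on C9, a reacting atom that takes on a new bond; C2, at the other end of the alkene, carries only hydrogens.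

Three questions are open. How high is the barrier in each member? How far has each new bond come at the transition state? What charge sits on C9 there?

Unless the sentence names something else, read every energy as electronic energy at ωB97M-V/def2-TZVP on geometries from B3LYP-D3(BJ)/def2-SVP in the gas phase and every barrier as measured from the separated molecules. In the calculation, going from the methyl member to the acetoxy member lowers the barrier in electronic energy above the separated molecules at ωB97M-V/def2-TZVP//B3LYP-D3(BJ)/def2-SVP in the gas phase by 3.3 kcal/mol, from 6.7 kcal/mol to 3.4 kcal/mol.

Now each transition state. The methyl member has an endo transition state, with the carbonyl of the acetyl group on C6 s-cis to the N4-C6 double bond; the acetoxy member has an endo transition state, with that same carbonyl s-cis. Charges are IAO charges and bond orders are Wiberg bond orders in the IAO basis, at B3LYP-D3(BJ)/def2-SVP. The transition state is early in both members. The bond to ask about is C6-C9, at the changed atom, and then C1-C2 at the other end of the new ring. The two members are about the same in the share of its change in bond order that C6-C9 has made, the share of its change in bond order that C1-C2 has made, the charge on C6, the charge on C1 and the charge on C2, all at the transition state.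

That leaves C9, the atom bearing the group. What charge does it carry? The charge on C9 at the transition state of the acetoxy member, 0.02 e, is more positive than that at the transition state of the methyl member, -0.12 e.

Where does the step end? For the reaction as a whole, the reaction energy in electronic energy between the separate, relaxed molecules of the two sides at ωB97M-V/def2-TZVP//B3LYP-D3(BJ)/def2-SVP in the gas phase for the methyl member, -57.3 kcal/mol, and that for the acetoxy member, -58.2 kcal/mol, are about the same.

How far does the effect hang on the method? The barrier in electronic energy above the separated molecules at B3LYP-D3(BJ)/def2-SVP in the gas phase for the acetoxy member, -1.6 kcal/mol, is lower than that for the methyl member, 2.7 kcal/mol.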